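`COC(=O)[C:5](S(C)(=O)=O)=[N+:7]=[N-:9].FC(F)(F)C[C:1]#[CH:4]>>COC(=O)[C@@:5]1(S(C)(=O)=O)[N:7]=[N:9][C:1](CC(F)(F)F)=[CH:4]1`
`COC(=O)[C:5](S(C)(=O)=O)=[N+:7]=[N-:9].FC[C:1]#[CH:4]>>COC(=O)[C@@:5]1(S(C)(=O)=O)[N:7]=[N:9][C:1](CF)=[CH:4]1`
Taken from left to right as drawn, each of the two reactions is a 1,3-dipolar cycloaddition of a diazo compound to an alkyne.

The trifluoromethyl member and the fluoro member share one left-hand partner, the same diazo compound: C5 carries a methyl ester group and a methylsulfonyl group and is doubly bonded to N7, and N7 is doubly bonded to N9, with a formal positive charge on N7 and a formal negative charge on N9. The other partner in each member is a terminal alkyne, with a triple bond C4-C1, a hydrogen on C4 and a methylene carbon on C1. The right-hand side of each member is one molecule, with a ring of five atoms in the sequence C5, N7, N9, C1, C4. For both members the drawing has two new bonds, C5-C4 and N9-C1, and these close the ring. C5-N7 drops to a single bond, and C4-C1 is a double bond on the right-hand side. Every pair of atoms bonded on the left-hand side stays bonded on the right-hand side, and the formal charges on N7 and N9 are gone. The one changed group stands on the methylene carbon: a trifluoromethyl group in the trifluoromethyl member, a fluoro group in the fluoro member. On both sides of each reaction that methylene carbon is bonded to C1, an atom whose bonds change, and it lies outside the ring, with the changed group one atom further off.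

At neither level is a structure relaxed again: reactants and products stand as optimised at B3LYP-D3(BJ)/def2-SVP; two reaction energies within 1.0 kcal/mol of each other are too close to call; otherwise the more negative one is named as the lower; either member's reaction energy is a difference between the separate, relaxed molecules of the two sides: right-hand side less left-hand side; what is compared throughout is the electronic reaction energy in the gas phase. For the reaction energy at B3LYP/def2-SVP the calculation returns -43.7 kcal/mol for the trifluoromethyl member and -44.9 kcal/mol for the fluoro member: the fluoro member is lower in reaction energy by 1.2 kcal/mol. At B3LYP-D3(BJ)/def2-SVP the reaction energy of the trifluoromethyl member is -52.3 kcal/mol and that of the fluoro member -52.9 kcal/mol; the two differ by 0.6 kcal/mol: too close to call. The difference, the fluoro member's reaction energy less the trifluoromethyl member's, is itself a reaction energy: that of a formal exchange, the fluoro member's reaction run forwards and the trifluoromethyl member's run backwards. From B3LYP/def2-SVP to B3LYP-D3(BJ)/def2-SVP, -8.6 kcal/mol is the shift of the trifluoromethyl member's reaction energy and -8.0 kcal/mol that of the fluoro member's; the difference was -1.2 kcal/mol and becomes -0.6 kcal/mol: a change of 0.6 kcal/mol. From 491 reactions of this class 566 pairs were formed and counted: by size, reaction energies shift by 6.8 kcal/mol in the median and differences change by 0.8 kcal/mol; eight in ten differences change by no more than 1.6 kcal/mol; ranking is possible at B3LYP/def2-SVP for 415 pairs: at B3LYP-D3(BJ)/def2-SVP the ranking comes out the same in 372, opposite in 7, too close to call in 36; the pairs counted for the class include this pair. If a pair is a new one of this class, the difference at B3LYP-D3(BJ)/def2-SVP can be put equal to the one at B3LYP/def2-SVP, a rule that is off by 1.6 kcal/mol or less eight times out of ten; the ranking is kept in 372 of 415 ranked pairs; one reaction energy alone shifts by 6.8 kcal/mol in the median, at least double the 0.8 kcal/mol of a difference; whether either level is right in itself, these counts do not say. This pair's own difference changes by 0.6 kcal/mol between the two settings, within the rule's 1.6 kcal/mol; the ranking that can be given at B3LYP/def2-SVP, with the fluoro member lower, is too close to call at B3LYP-D3(BJ)/def2-SVP.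

How often such an estimate holds was counted on some computed cases of the class; for further cases it may hold less often.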